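The reactant end of the path holds the two partners of the step `[CH:6]#[N+:4][CH2-:3].CC(C)(Br)[CH:8]=[O:1]>>CC(C)(Br)[C@@H:8]1[CH:6]=[N:4][CH2:3][O:1]1`. In the nitrile ylide, C6 is a terminal carbon bearing one hydrogen and triply bonded to N4; N4 carries a formal positive charge and is joined to C3, a methylene end with a formal negative charge. The other partner is an aldehyde: C8 bears one hydrogen, is doubly bonded to O1 and is attached to a carbon that carries two methyl groups and a bromine atom. As drawn, from left to right, this step is a 1,3-dipolar cycloaddition of a nitrile ylide to a carbonyl group. Two bonds form in the drawing. C6-C8 joins the terminal carbon of the ylide to the aldehyde carbon, and C3-O1 joins the methylene end to the aldehyde oxygen. C8-O1 drops to a single bond, and C6-N4 drops from a triple to a double bond. The drawn product `CC(C)(Br)[C@@H]1C=NCO1` contains a five-membered ring. The drawing leaves open where the transition state stands on the way, how high it lies, and how the change divides between the two new bonds.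

For the path that comes next, energies are given in electronic energy at B3LYP-D3(BJ)/def2-SVP in the gas phase, unless something else is named, and a barrier is counted from the complex of the two partners. Charges are IAO charges and bond orders are Wiberg bond orders in the IAO basis. Where does the transition state lie? The transition state lies at 29% of the stretch of the path in which the bonds change. For the pairs C6, C8 and C3, O1, at 29% of the stretch of the path in which the bonds change the electronic energy at B3LYP-D3(BJ)/def2-SVP in the gas phase is 2.1 kcal/mol above the complex of the two partners, with C6-C8 at 2.08 Å (bond order 0.38), C3-O1 at 2.58 Å (0.14). How high is the barrier? The calculation gives a barrier in electronic energy above the complex of the two partners at B3LYP-D3(BJ)/def2-SVP in the gas phase that comes to 2.1 kcal/mol. Beside it stands a barrier in electronic energy above the complex of the two partners at ωB97M-V/def2-TZVP//B3LYP-D3(BJ)/def2-SVP in the gas phase that comes to 2.6 kcal/mol.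

Which of the two new bonds has come further at the transition state? C6-C8 is further along than C3-O1 at the transition state. How far have C6-C8 and C3-O1 changed there? The two forming bonds have made 23% of their change in bond order at the transition state, on average: by that measure (under 40% early, over 60% late) it is early; where it lies on the way, in per cent of the stretch, is another measure. Do C6-C8 and C3-O1 change together or one after the other? Along the path C3-O1 lags behind C6-C8. Where along the stretch is each of the two new bonds half changed? C6-C8 is half changed at 38% of the stretch of the path in which the bonds change, and C3-O1 is half changed at 65% of that stretch. Along the path the bonds change in one stage.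

Looking again at C6-C8 and C3-O1, at 77% of the stretch of the path in which the bonds change the electronic energy at B3LYP-D3(BJ)/def2-SVP in the gas phase is 20.8 kcal/mol below the complex of the two partners, with C6-C8 at 1.55 Å (bond order 0.93), C3-O1 at 2.01 Å (0.61). The point at 77% of that stretch is not the path's end: its energy stands 31.0 kcal/mol above the minimum at the product end of the path. The step as a whole comes with a reaction energy of -51.8 kcal/mol in electronic energy between the minima at the two ends of the path at B3LYP-D3(BJ)/def2-SVP in the gas phase. For steps of this kind the more reliable ωB97M-V/def2-TZVP puts the reaction energy about 7 kcal/mol lower than B3LYP-D3(BJ)/def2-SVP does, which would make it about -59 kcal/mol for this step.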